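Question: how closely can the barrier of the ring closure `C[c:6]1[c:2](O)[cH:1][nH][c:4]1O>>C[C:6]1=[C:2](O)[CH:1]2N[C:4]12O` be estimated from related reactions before its own saddle point is located?

Answer. Begin with the bonds. The reactant `C[c:6]1[c:2](O)[cH:1][nH][c:4]1O` is a five-membered ring that holds one nitrogen atom. C1 and C4 are the two carbon atoms next to that nitrogen; they are not joined to one another. In the product `C[C:6]1=[C:2](O)[CH:1]2N[C:4]12O` they are joined, so C4-C1 forms, and it is the only bond that forms; nothing breaks. C1, the nitrogen atom and C4 now make a three-membered ring, and C1, C2, C6 and C4 make a four-membered ring beside it. In the drawing of the product C2-C6 is a double bond, while C4-C6 and C2-C1 are single bonds. C2 and C4 carry one hydroxyl group apiece and C6 a methyl group, on both sides of the arrow. Which other reactions change the same bonds?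

What makes these reactions one class: C4-C1 forms, and C4-C6 and C2-C6 and C2-C1 change their bond order; one reactant molecule; the RGD1 data set, computed anew at B3LYP-D3(BJ)/def2-SVP. Nothing else is shared by rule. The numbers of the class are counted over the 37 reactions of this class from the RGD1 data set that we have computed anew, each with a path of our own that joins its two ends.

How high do such barriers lie? As a convention for the energies, what follows is electronic energy at ωB97M-V/def2-TZVP on geometries from B3LYP-D3(BJ)/def2-SVP in the gas phase wherever nothing else is named, with each barrier counted from the minimum at the reactant end of the path. The anchor is a median barrier of the class of 84.2 kcal/mol in electronic energy above the minimum at the reactant end of the path. The spread around it is marked at one end by a 10th-percentile barrier of the class of 80.1 kcal/mol. At the other end stands a 90th-percentile barrier of the class of 96.4 kcal/mol.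

What does this give for the present case, treated as unknown? Here the class card's estimate of 84.4 kcal/mol for the barrier in electronic energy above the minimum at the reactant end of the path at ωB97M-V/def2-TZVP//B3LYP-D3(BJ)/def2-SVP in the gas phase, made without this reaction, came out 3.3 kcal/mol too high. How reliable is a card of this sort when it is tested on its own entries? That test yields a mean absolute error of 6.6 kcal/mol for the card's own estimate of the barrier in electronic energy (the median of the other members), each member left out in turn. As a count, for 16% of the members the left-out estimate lies within two kcal/mol of the calculated barrier.

Now the calculation of this reaction itself. The saddle point is reached with a barrier of 81.1 kcal/mol in electronic energy above the minimum at the reactant end of the path at ωB97M-V/def2-TZVP//B3LYP-D3(BJ)/def2-SVP in the gas phase. The bicyclic product is connected to the reactant by a reaction energy of 64.3 kcal/mol in electronic energy between the minima at the two ends of the path at ωB97M-V/def2-TZVP//B3LYP-D3(BJ)/def2-SVP in the gas phase. As for the place of the saddle point on the path, this is a central transition state.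

Finally the geometry. How close have C1 and C4 come at the saddle points of the related reactions? The collection shows a median C4-C1 length of 1.88 Å at the transition states of the class and a 10th-percentile C4-C1 length of 1.85 Å. For the distance in the present case, the class card's estimate of 1.88 Å for C4-C1 at the transition state, made without this reaction, came out 0.02 Å too short. The optimised saddle point of this reaction has C4-C1 measuring 1.90 Å at the transition state.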